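`c1ccc([C:9]2=[CH:8][C:1](=[O:7])[C:2](=[O:6])[O:3]2)cc1`

Which quantity goes along with the barrier when the group on C9 is varied and a ring gives off carbon monoxide?

The answer starts from the drawn reaction, here for the phenyl member: `c1ccc([C:9]2=[CH:8][C:1](=[O:7])[C:2](=[O:6])[O:3]2)cc1>>c1ccc([C:9]([CH:8]=[C:1]=[O:7])=[O:3])cc1.[C-:2]#[O+:6]`. The reactant is a ring of five atoms, with two neighbouring carbonyl groups and one ring oxygen. Going round the ring, the labels run C9, C8, C1, C2, O3, and they are the same in all four members. C1 carries O7, C2 carries O6, and C8 carries the one hydrogen of the ring.

All members share the same change. Two bonds break, O3-C2 and C2-C1, and both of them end at C2. No new connection between atoms forms. C2 leaves with O6 as carbon monoxide, and C2-O6 rises to a triple bond. What stays behind is an open chain: O3 on C9, C9 on C8, C8 on C1, C1 on O7. Within that chain, O3-C9 rises to a double bond, C1-C8 rises to a double bond, and C8-C9 drops to a single bond. O3 has lost its place in the ring and is now bonded to C9 alone.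

What differs between the members stands on C9. That atom belongs to neither breaking bond, yet it is joined directly to O3, one end of O3-C2. In the phenyl member, `[O:7]=[C:1]1[CH:8]=[C:9](c2ccccc2)[O:3][C:2]1=[O:6]`, C9 carries a benzene ring through one of its carbons. The 4-methoxyphenyl member, `COc1ccc([C:9]2=[CH:8][C:1](=[O:7])[C:2](=[O:6])[O:3]2)cc1`, has the same link, with a methoxy group on the ring carbon opposite the point of attachment. In the chloro member, `[O:7]=[C:1]1[CH:8]=[C:9](Cl)[O:3][C:2]1=[O:6]`, a chlorine atom is bonded directly to C9. In the trimethylsilyl member, `C[Si](C)(C)[C:9]1=[CH:8][C:1](=[O:7])[C:2](=[O:6])[O:3]1`, C9 is bonded to a silicon atom that carries three methyl groups. By the atom bonded to C9, the members fall into three groups: carbon in the phenyl and 4-methoxyphenyl members, chlorine in the chloro member, silicon in the trimethylsilyl member. In every product the group stays on C9, next to O3, as `O=C=CC(=O)Cl` has it for chlorine.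

Three questions are open. How high is the barrier in each member? How far, and how evenly, have the two breaking bonds changed at the transition state? What is the energy of the reaction itself, and does it move with the barrier?

Start with the height of the climb. The level is ωB97M-V/def2-TZVP//B3LYP-D3(BJ)/def2-SVP in the gas phase and the energies are given in electronic energy, unless something else is named; a barrier is counted from the reactant at its lowest located minimum. The four rings line up in the calculation, in rising order of the barrier in electronic energy above the reactant at its lowest located minimum at ωB97M-V/def2-TZVP//B3LYP-D3(BJ)/def2-SVP in the gas phase: the chloro member, 18.4 kcal/mol; the phenyl member, 28.3 kcal/mol, and the 4-methoxyphenyl member, 28.7 kcal/mol, about the same; the trimethylsilyl member, 31.2 kcal/mol. Between them lies a range of 12.8 kcal/mol between the lowest and the highest value of the barrier in electronic energy above the reactant at its lowest located minimum at ωB97M-V/def2-TZVP//B3LYP-D3(BJ)/def2-SVP in the gas phase in the series.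

How far has each ring come apart at the top of that climb? Bond orders are Wiberg bond orders in the IAO basis, at B3LYP-D3(BJ)/def2-SVP. In the optimised structures, the transition state is late in all four members. With carbon on C9, the two breaking bonds have made 67% of their change in bond order on average at the transition state of the phenyl member, and the two breaking bonds have made 68% of their change in bond order on average at the transition state of the 4-methoxyphenyl member. With chlorine on C9, the two breaking bonds have made 62% of their change in bond order on average at the transition state of the chloro member, and with silicon on C9, the two breaking bonds have made 67% of their change in bond order on average at the transition state of the trimethylsilyl member.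

That average covers two bonds, and each can be looked at on its own through its length. On the oxygen side of C2, in rising order of the length of O3-C2 at the transition state: the trimethylsilyl member, 2.05 Å, and the 4-methoxyphenyl member, 2.07 Å, and the phenyl member, 2.07 Å, about the same; the chloro member, 2.13 Å. On the carbon side of C2, in rising order of the length of C2-C1 at the transition state: the chloro member, 1.91 Å; the phenyl member, 2.08 Å, and the 4-methoxyphenyl member, 2.10 Å, and the trimethylsilyl member, 2.10 Å, about the same.

Which of the two has come further? At the transition state of the chloro member, O3-C2 is further along than C2-C1. At the transition state of the phenyl member, C2-C1 is less advanced than O3-C2.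

How evenly do the two bonds change in each member? On that measure, in rising order of the synchronicity at the transition state: the chloro member, 0.72; the phenyl member, 0.88, and the 4-methoxyphenyl member, 0.89, and the trimethylsilyl member, 0.90, about the same.

One quantity is left, the energy of the reaction itself. The products of each ring are the open chain and carbon monoxide, and the calculation places them against the ring, in rising order of the reaction energy in electronic energy between the separate, relaxed molecules of the two sides at ωB97M-V/def2-TZVP//B3LYP-D3(BJ)/def2-SVP in the gas phase: the chloro member, 1.8 kcal/mol; the phenyl member, 14.5 kcal/mol, and the 4-methoxyphenyl member, 15.1 kcal/mol, about the same; the trimethylsilyl member, 18.0 kcal/mol.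

Does the reaction energy go along with the barrier here?

Among the four members, in every pair that differs in both, the lower barrier in electronic energy above the reactant at its lowest located minimum at ωB97M-V/def2-TZVP//B3LYP-D3(BJ)/def2-SVP in the gas phase goes with the lower reaction energy between the separate, relaxed molecules of the two sides.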